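Start at the reactant end of the path, before any bond has started to change, and look at what is drawn: `C/[N+:2]([CH2-:4])=[CH:8]\C#N.CO/[CH:9]=[CH:5]/C>>CO[C@H:9]1[CH2:4][N:2](C)[C@H:8](C#N)[C@@H:5]1C`. The step drawn here, read from left to right, is a 1,3-dipolar cycloaddition of an azomethine ylide to an alkene.

What do you have on the left? Two separate molecules. Take the ylide, `C/[N+:2]([CH2-:4])=[CH:8]\C#N`, and read it atom by atom. N2 carries a formal positive charge, a methyl group, a single bond to C4 and a double bond to C8. C4 is a methylene end with a formal negative charge, and it bears two hydrogens and no other group. C8 bears one hydrogen and a cyano group. The reacting stretch of this molecule runs C4, N2, C8, with a carbon at each end.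

Now the alkene, `CO/[CH:9]=[CH:5]/C`. Its double bond joins C9 and C5. C9 bears one hydrogen and a methoxy group, attached through its oxygen. C5 bears one hydrogen and a methyl group.

Which atoms have to meet? Look at the right-hand side, `CO[C@H:9]1[CH2:4][N:2](C)[C@H:8](C#N)[C@@H:5]1C`. C8 is now bonded to C5, and C4 is now bonded to C9. Two bonds form, then: C8-C5 and C4-C9. C5-C9 drops to a single bond, and so does N2-C8. C4-N2 is drawn as a single bond on both sides of the arrow, and the drawing marks no bond as breaking. The formal charges on N2 and C4 are gone from the product, where N2 is a neutral amine nitrogen.

Walk round the new ring: C9, C4, N2, C8, C5 and back to C9, five atoms in all. What does it carry? Every group stays on the atom where it began. The methoxy group is on C9, the methyl group on N2, the cyano group on C8 and the other methyl group on C5, while C4 remains a plain methylene. Note the neighbours across each new bond: the cyano carbon C8 faces the methyl-bearing C5, and the methylene C4 faces the methoxy-bearing C9. The product is drawn with defined stereochemistry at C9, C8 and C5. The transition state of this step has the endo shape. Endo and exo go by the alkene's methyl group here, and not by its ether group.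

Counted from the complex of the two partners, the energies are electronic, at B3LYP-D3(BJ)/def2-SVP in the gas phase; how far a bond has come is measured by the share made of its change in Wiberg bond order from end to end of the path. 8.5 kcal/mol is the barrier, -42.5 kcal/mol the reaction energy. At the saddle point C8-C5 measures 2.36 Å (bond order 0.29) and C4-C9 measures 2.35 Å (bond order 0.31). At the saddle point the two forming bonds have come 30% of their way on the mean; its class, 258 steps computed alike, has a median of 27%, with eight of ten from 20% to 30%: this step lies at the upper edge of that span, within a point of its end. Halved at the median of their reaction energies, -43.0 kcal/mol, these steps show a median of 26% at the saddle points of the more downhill half and of 27% in the other half: within a point of each other: in this class the two halves do not part; this step is of the less downhill half. Three classes computed alike, in the order of their median reaction energies, each with that median and with the median of how far the bonds have come at its saddle points: this step's class, 258 steps: -43.0 kcal/mol, 27%; a hetero-Diels-Alder reaction of a diene with a heterodienophile, 614 steps: -15.4 kcal/mol, 43%; a 1,3-dipolar cycloaddition of nitrous oxide to an alkene, 71 steps: +0.9 kcal/mol, 42%. Within 7 points of the median of this step's class: there lie eight of ten or more of its steps, and so much a next step of the class has to allow for. For steps of this kind the more reliable ωB97M-V/def2-TZVP puts the reaction energy about 9 kcal/mol lower than B3LYP-D3(BJ)/def2-SVP does, which would make it about -52 kcal/mol for this step. At ωB97M-V/def2-TZVP the median reaction energy for this step's class would be about -52 kcal/mol in place of -43.0 kcal/mol. At ωB97M-V/def2-TZVP the median reaction energy for the 1,3-dipolar cycloaddition of nitrous oxide to an alkene would be about -5 kcal/mol in place of +0.9 kcal/mol, so over half of the steps counted for it are downhill, not uphill.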